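`CC(C)[S@:8](=[O:9])[S:7][CH2:2]c1ccc(C#N)cc1`

A: H2-O9 has to form, while H2-C2 and S7-S8 have to break, in `CC(C)[S@:8](=[O:9])[S:7][CH2:2]c1ccc(C#N)cc1>>CC(C)[S:8][OH:9].N#Cc1ccc([CH:2]=[S:7])cc1`.

B: As drawn, from left to right, this step is a syn elimination of a thiosulfinate over five centres, giving a thiocarbonyl compound and a sulfenic acid. Read the left side for me, atom by atom.

A: C2 carries two hydrogens, H2 among them, and the benzene ring with the cyano group para to it. C2 is bonded to S7, S7 to S8, and S8 carries O9 and the isopropyl group.

B: And the right side?

A: C2 and S7 stand in the thiocarbonyl compound, which keeps the ring and the cyano group. S8, O9 and H2 stand in the sulfenic acid, which keeps the isopropyl group. So H2 moves from C2 to O9, C2-S7 rises to a double bond, and S8-O9 drops to a single bond.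

B: So S7-S8 is the bond that separates the two products?

A: Yes, S7 leaves with C2, and S8 keeps O9. H2, C2, S7, S8 and O9 are the reacting atoms, and at the transition state they form a ring of five atoms.

B: On what terms do we follow the path?

A: Energies are given in electronic energy at B3LYP-D3(BJ)/def2-SVP in the gas phase and a barrier is counted from the minimum at the reactant end of the path, unless something else is named. Bond orders are Wiberg bond orders in the IAO basis and charges are IAO charges.

B: Take H2 between C2 and O9, and the bond S7-S8.

A: In the calculation, at 26% of the stretch of the path in which the bonds change, the electronic energy at B3LYP-D3(BJ)/def2-SVP in the gas phase is 7.3 kcal/mol above the minimum at the reactant end of the path, with H2-O9 at 1.63 Å (bond order 0.13), H2-C2 at 1.13 Å (0.78), S7-S8 at 2.46 Å (0.62).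

B: Where does the transition state lie?

A: The transition state comes at 47% of the stretch of the path in which the bonds change.

B: Judged by the bonds, is that early, central or late?

A: Early or late is judged here by the bond orders: on average the three forming and breaking bonds have come 52% of their way at the transition state (early under 40%, late over 60%), which makes it central; the place on the way, in per cent of the stretch, is a second measure.

B: How high does it stand?

A: The climb comes out as a 14.1 kcal/mol barrier above the minimum at the reactant end of the path, in electronic energy at B3LYP-D3(BJ)/def2-SVP in the gas phase. Beside it stands a 23.7 kcal/mol barrier above the minimum at the reactant end of the path, in electronic energy at ωB97M-V/def2-TZVP//B3LYP-D3(BJ)/def2-SVP in the gas phase.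

B: Do H2-C2 and H2-O9 change together or one after the other?

A: Along the path H2-C2 and H2-O9 change together, and H2-C2 and H2-O9 are about equally far along at the transition state.

B: And at what point of the stretch is S7-S8 half changed?

A: S7-S8 is half changed at 49% of the stretch of the path in which the bonds change.

B: Now H2 at O9 once more, and S7-S8 on the product side of the transition state.

A: On that side, at 74% of the stretch of the path in which the bonds change, the electronic energy at B3LYP-D3(BJ)/def2-SVP in the gas phase is 8.6 kcal/mol above the minimum at the reactant end of the path, with H2-O9 at 1.01 Å (bond order 0.75), H2-C2 at 1.80 Å (0.11), S7-S8 at 2.64 Å (0.27). The point at 74% of that stretch is not the path's end: its energy stands 2.8 kcal/mol above the minimum at the product end of the path. The calculation gives a reaction energy of 5.8 kcal/mol between the minima at the two ends of the path, in electronic energy at B3LYP-D3(BJ)/def2-SVP in the gas phase. Oxidised sulfur needs a larger basis than def2-SVP. With the geometries unchanged, a better level, ωB97M-V/def2-TZVP, gives this step a reaction energy of +16.4 kcal/mol.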